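`N#CC[C:9](CC#N)=[N+:5]([O-])[O-].FC[CH:1]=[O:3]`

Start with C9 in `N#CC[C:9](CC#N)=[N+:5]([O-])[O-]`. It carries two identical arms, each a methylene group ending in a cyano group, and it is drawn with a double bond to N5. N5 bears a formal positive charge and holds two oxygens, each with a formal negative charge. The other reacting carbon, C1 in `FC[CH:1]=[O:3]`, carries one hydrogen and a methylene group bearing fluorine, and it is drawn with a double bond to O3. Neither partner contains a ring.

The drawn product is `N#CC[C:9](CC#N)([N+:5](=O)[O-])[C@H:1](CF)[O-:3]`. There C9 has four neighbours, all joined by single bonds: the methylene carbons of its two arms, N5 and C1. N5 now holds one oxygen by a double bond and one oxygen with a negative charge, and a further negative charge stands on O3. C1 carries four different groups: hydrogen, O3, the fluorine-bearing methylene group and C9. The arms and the fluorine are drawn alike on both sides of the arrow.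

C9-C1 is the new bond. C9-N5 drops to a single bond, and C1-O3 drops to a single bond. As drawn, from left to right, this step is an addition of a nitronate to an aldehyde, the carbon-carbon step of the Henry reaction.

Energies and bond orders along the path need two conventions. What follows is electronic energy at B3LYP-D3(BJ)/ma-def2-SVP (with p functions on hydrogen) in a conductor-like polarizable continuum model of dimethyl sulfoxide, with each barrier counted from the complex of the two partners, wherever nothing else is named; the geometries were optimised in that medium too. By bond order is meant the Wiberg bond order in the IAO basis, by charge the IAO charge.

How far apart do C9 and C1 stand along the path? Once 4% of the stretch of the path in which the bonds change lies behind, the electronic energy at B3LYP-D3(BJ)/ma-def2-SVP (with p functions on hydrogen) in a conductor-like polarizable continuum model of dimethyl sulfoxide has come to 0.7 kcal/mol above the complex of the two partners; C9-C1 measures 2.65 Å (bond order 0.09). The same pair of atoms, C9 and C1, comes up again further on. Once 48% of that stretch lies behind, the energy has come to 3.2 kcal/mol; C9-C1 measures 2.28 Å (bond order 0.24).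

Where on this stretch does C9-C1 stand midway through its change? C9-C1 reaches half of its change at 69% of the stretch of the path in which the bonds change.

Where does the transition state lie? The transition state lies at 75% of that stretch. Judged by how far the bond changes have come, the transition state is late. The path has a single stage.

How high does the energy stand at that saddle point? The calculation finds a barrier that comes to 4.8 kcal/mol in electronic energy above the complex of the two partners at B3LYP-D3(BJ)/ma-def2-SVP (with p functions on hydrogen) in a conductor-like polarizable continuum model of dimethyl sulfoxide. Beside it stands a barrier that comes to 5.3 kcal/mol in electronic energy above the complex of the two partners at ωB97M-V/def2-TZVP//B3LYP-D3(BJ)/ma-def2-SVP (with p functions on hydrogen) in a conductor-like polarizable continuum model of dimethyl sulfoxide.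

What do C9 and C1 look like at that place on the path? Once 75% of the stretch of the path in which the bonds change lies behind, the electronic energy at B3LYP-D3(BJ)/ma-def2-SVP (with p functions on hydrogen) in a conductor-like polarizable continuum model of dimethyl sulfoxide has come to 4.8 kcal/mol above the complex of the two partners; C9-C1 measures 1.97 Å (bond order 0.50). The whole step has a reaction energy that comes to 2.8 kcal/mol in electronic energy between the minima at the two ends of the path at B3LYP-D3(BJ)/ma-def2-SVP (with p functions on hydrogen) in a conductor-like polarizable continuum model of dimethyl sulfoxide.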